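`F[c:7]1nc[cH:3][n:4][n:5]1.COc1ccc(C[C:9]#[CH:1])cc1`

I have to make C7-C9 and C3-C1 and break C7-N5 and N4-C3 in `F[c:7]1nc[cH:3][n:4][n:5]1.COc1ccc(C[C:9]#[CH:1])cc1>>COc1ccc(C[c:9]2[c:7](F)nc[cH:3][cH:1]2)cc1.[N:4]#[N:5]`. I take the left ring. It has six atoms. C7 carries the fluorine and is bonded to N5. N5 is bonded to N4, and N4 is bonded to C3. A third nitrogen sits between C7 and an unlabelled ring carbon, and that carbon is bonded to C3. Those two atoms keep their places in the product ring. Now the alkyne. C9 carries the methylene group with the methoxyphenyl ring, and C1 carries a hydrogen. C9-C1 is the triple bond on the left side of the arrow. On the right side it stands inside the new ring. C9 goes to C7 and C1 goes to C3. The fluorine stays on C7. The methylene group stays on C9. The hydrogen on C1 stays too. The methoxy group has the same bonds on both sides. N4 and N5 leave as dinitrogen. The product ring has six atoms too, and one of them is nitrogen. I keep these four labels in front of me from here on.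

As drawn, from left to right, this step is a Diels-Alder reaction of a triazine or pyridazine with an alkyne in which dinitrogen leaves in the same kinetic step. From the saddle point the path followed at this level leads down to the aromatic ring and dinitrogen and passes the bicyclic adduct's geometry without stopping at a minimum.

The level is B3LYP-D3(BJ)/def2-SVP in the gas phase, the energies are given in electronic energy and a barrier is counted from the complex of the two partners, unless something else is named. By bond order is meant the Wiberg bond order in the IAO basis.

I look at C7 and C3 and the two bonds that have to break: 2% of the way along the stretch of the path in which the bonds change, the electronic energy at B3LYP-D3(BJ)/def2-SVP in the gas phase lies 17.4 kcal/mol above the complex of the two partners; C7-C9 measures 2.51 Å (bond order 0.09), C3-C1 measures 2.40 Å (0.11), C7-N5 measures 1.34 Å (1.37), N4-C3 measures 1.34 Å (1.42).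

Where does the transition state lie? The transition state comes at 16% of the stretch of the path in which the bonds change. How high is it? It has a barrier that comes to 24.4 kcal/mol above the complex of the two partners, in electronic energy at B3LYP-D3(BJ)/def2-SVP in the gas phase. Beside that stands a barrier that comes to 26.9 kcal/mol above the complex of the two partners, in electronic energy at ωB97M-V/def2-TZVP//B3LYP-D3(BJ)/def2-SVP in the gas phase. How far have the four bonds come there? At the transition state the four forming and breaking bonds stand, on average, at 20% of their change in bond order; under 40% counts as early and over 60% as late, so it is early; the per cent of the stretch measures something else, the place on the way.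

Do the bonds change together or one after the other? Along the path C7-C9 changes before C7-N5, and along the path N4-C3 lags behind C3-C1. Along the path N4-C3 and C7-N5 change together. The path runs in two stages through a single transition state, with no minimum between them. I want the places on the path for C7-C9 and C7-N5: C7-C9 reaches half of its change at 32% of the stretch of the path in which the bonds change, and C7-N5 reaches half of its change at 66% of that stretch. Next, C3-C1 and N4-C3: C3-C1 reaches half of its change at 28% of that stretch, and N4-C3 reaches half of its change at 65% of that stretch.

I look at C7-N5 and N4-C3 again: 75% of the way along the stretch of the path in which the bonds change, the electronic energy at B3LYP-D3(BJ)/def2-SVP in the gas phase lies 29.0 kcal/mol below the complex of the two partners; C7-C9 measures 1.47 Å (bond order 1.08), C3-C1 measures 1.46 Å (1.17), C7-N5 measures 1.81 Å (0.49), N4-C3 measures 1.87 Å (0.48). The point at 75% of that stretch is not the path's end: its energy stands 69.6 kcal/mol above the minimum at the product end of the path. The calculation gives a -98.6 kcal/mol reaction energy between the minima at the two ends of the path, in electronic energy at B3LYP-D3(BJ)/def2-SVP in the gas phase.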